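`C/[N:2]=[C:4](\c1ccc(-c2ccccc2F)cc1)[N:5]=[N+:7]=[N-:1]`

The one bond to be made is N2-N1, which joins the two ends of an open chain of five atoms, and no bond breaks as drawn. In the same step C4-N5 gains double-bond character, and N2-C4 and N5-N7 each fall in order from a double bond of the reactant to a bond of the new ring, while N7-N1 stays on as a link of that ring. The whole change is written `C/[N:2]=[C:4](\c1ccc(-c2ccccc2F)cc1)[N:5]=[N+:7]=[N-:1]>>C[n:2]1[c:4](-c2ccc(-c3ccccc3F)cc2)[n:5][n:7][n:1]1`.

The reactant is `C/N=C(/N=[N+]=[N-])c1ccc(-c2ccccc2F)cc1`, labelled `C/[N:2]=[C:4](\c1ccc(-c2ccccc2F)cc1)[N:5]=[N+:7]=[N-:1]`. Its chain runs from the imine nitrogen N2 through the carbon C4 into the azide group, whose three nitrogens are N5, N7 and N1 in that order. N5 is the azide nitrogen attached to C4, and N1 is the terminal one. As drawn, N7 bears a formal positive charge and N1 a formal negative charge.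

Two groups sit on the chain. N2 carries a methyl group. C4 carries a benzene ring, and at the para position of that ring stands a second phenyl ring, which has a fluorine atom ortho to the bond between the two rings. This fluorine lies on the outer ring, and neither of the two rings contains a reacting atom.

The product is `Cn1nnnc1-c1ccc(-c2ccccc2F)cc1`, labelled `C[n:2]1[c:4](-c2ccc(-c3ccccc3F)cc2)[n:5][n:7][n:1]1`. It is a tetrazole: a five-membered ring of four nitrogen atoms and one carbon atom, drawn with no formal charges. The ring runs N2, C4, N5, N7, N1 and back to N2. The methyl group ends up on the ring nitrogen N2, and the fluorinated biaryl group ends up on the ring carbon C4, between N2 and N5. Both groups keep the atoms they were attached to in the reactant.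

This reaction's class has a card, which rests on 32 reactions of our own computing; each is, as drawn, an azide-tetrazole ring closure, and has a path that joins its two ends; all of them start from an N-methylbenzimidoyl azide with a group in the para position. A barrier counts from the minimum at the reactant end of the path; all energies are electronic, at ωB97M-V/def2-TZVP//B3LYP-D3(BJ)/def2-SVP in the gas phase. From 13.7 kcal/mol to 13.9 kcal/mol run the middle eight tenths of the card's barriers; the median of all is 13.8 kcal/mol. Tried on its own members, each left out in turn, the median of the others misses the calculated barrier by 0.1 kcal/mol on the mean; 100% of these estimates lie within two kcal/mol. For this reaction the estimate, the median of the other members, is 13.8 kcal/mol. The barrier from the calculation itself is 13.7 kcal/mol. Among the card's barriers this one lies at the lower edge of the span that holds eight of ten. The estimate is 0.1 kcal/mol too high; this miss is about as large as the card's mean error, 0.1 kcal/mol. At the saddle point, N2-N1: between 2.19 Å and 2.20 Å in eight of ten of the card's reactions, 2.20 Å by the card's estimate, 2.20 Å in the calculation. Judged by how far the bond changes have come, the transition state is early.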